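Student: When somebody quotes "the barrier" of this cycloaddition, which number do they mean?

Tutor: Let us start with the two molecules as drawn. The diene `Cl[C:7]([CH:3]=[CH2:4])=[CH2:2]` carries a chlorine on C7, an inner carbon, and C2 and C4 are its methylene ends. The other molecule, `O=C(C(F)(F)F)[CH:5]=[CH2:8]`, has a carbon-carbon double bond between C5 and C8, and C5 is bonded to a carbonyl carbon that bears a trifluoromethyl group. In the product `O=C(C(F)(F)F)[C@H:5]1[CH2:2][C:7](Cl)=[CH:3][CH2:4][CH2:8]1` a ring of six carbons has closed. C4-C8 forms and C2-C5 forms. C3-C7 rises to a double bond, while C4-C3, C7-C2 and C8-C5 each drop to a single bond. At the saddle point the reacting atoms make a ring of six atoms, endo, with the diene s-cis.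

Now your question splits into smaller ones. How high is the saddle point, counted from what, and in which kind of energy? How far does the answer move when the same geometries are handed to another level of theory? What does a surrounding medium do?

A convention comes before any value: barriers are counted from the separated molecules; unless something else is named they are given in electronic energy, in the gas phase, at ωB97M-V/def2-TZVP//B3LYP-D3(BJ)/def2-SVP. Within that convention the step has a 13.8 kcal/mol barrier in electronic energy above the separated molecules at ωB97M-V/def2-TZVP//B3LYP-D3(BJ)/def2-SVP in the gas phase.

Next, the level of theory. Side by side, keeping the structures of the saddle point and of the minima on both sides as B3LYP-D3(BJ)/def2-SVP gave them, the barrier in electronic energy above the separated molecules in the gas phase is 6.3 kcal/mol at B3LYP-D3(BJ)/def2-SVP, 15.8 kcal/mol at B3LYP/6-31G(d), 8.9 kcal/mol at M06-2X/6-31G(d), 12.9 kcal/mol at ωB97X-D/6-311+G(d,p) and 13.8 kcal/mol at ωB97M-V/def2-TZVP. Each of these can be set against the level that supplied the geometries. For one of them, in electronic energy in the gas phase, the change from B3LYP-D3(BJ)/def2-SVP to B3LYP/6-31G(d)//B3LYP-D3(BJ)/def2-SVP raises the barrier, counted from the separated molecules, by 9.5 kcal/mol. For another, in electronic energy in the gas phase, the change from B3LYP-D3(BJ)/def2-SVP to M06-2X/6-31G(d)//B3LYP-D3(BJ)/def2-SVP raises the barrier, counted from the separated molecules, by 2.6 kcal/mol. For the range-separated functional with the diffuse basis, in electronic energy in the gas phase, the change from B3LYP-D3(BJ)/def2-SVP to ωB97X-D/6-311+G(d,p)//B3LYP-D3(BJ)/def2-SVP raises the barrier, counted from the separated molecules, by 6.6 kcal/mol.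

The medium remains, with two solvents and two continuum models for each. For toluene, going from the gas phase to a conductor-like polarizable continuum model of toluene at B3LYP-D3(BJ)/def2-SVP, in electronic energy, moves the barrier, counted from the separated molecules, by 0.8 kcal/mol, which counts as about the same. With the other model, going from the gas phase to the SMD (solvation model based on density) continuum model of toluene at B3LYP-D3(BJ)/def2-SVP, in electronic energy, moves the barrier, counted from the separated molecules, by 0.9 kcal/mol, which counts as about the same. Turning to acetonitrile, going from the gas phase to a conductor-like polarizable continuum model of acetonitrile at B3LYP-D3(BJ)/def2-SVP, in electronic energy, lowers the barrier, counted from the separated molecules, by 1.7 kcal/mol. Finally, going from the gas phase to the SMD (solvation model based on density) continuum model of acetonitrile at B3LYP-D3(BJ)/def2-SVP, in electronic energy, lowers the barrier, counted from the separated molecules, by 2.3 kcal/mol.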